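At the reactant end of the path, before any bond has started to change, the two molecules are still apart: the ketene `O=C=C(F)F` and the alkyne `C#CC(F)(F)F`. Drawn with labels on the reacting atoms, the step is `O=[C:5]=[C:6](F)F.FC(F)(F)[C:1]#[CH:4]>>O=[C:5]1[C:6](F)(F)[C:1](C(F)(F)F)=[CH:4]1`. As drawn, from left to right, this step is a [2+2] cycloaddition of a ketene with an alkyne to a cyclobutenone.

The ketene offers a chain of three atoms: the oxygen, C5 and C6. C5 is the middle carbon of that chain, double-bonded to the oxygen on one side and to C6 on the other, and it bears no other group. C6 is the end carbon and carries two fluorine atoms. The alkyne offers C1 and C4, joined by a triple bond. C4 is the terminal carbon of the alkyne and carries a hydrogen atom. C1 is its inner carbon and carries a trifluoromethyl group, whose own carbon takes no part in the bond changes. Fluorine thus stands directly on C6 and one carbon away from C1, while C4 and C5 bear none.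

Two bonds form, and both join the ketene to the alkyne. C6-C1 forms between the carbon with the two fluorine atoms and the carbon with the trifluoromethyl group. C5-C4 forms between the carbon of the carbonyl group and the carbon with the hydrogen atom. No bond breaks outright. C6-C5 drops to a single bond. C4-C1, a triple bond in the alkyne, stands as a double bond in the product. The carbon-oxygen double bond is drawn alike on both sides.

The product is `O=[C:5]1[CH:4]=[C:1](C(F)(F)F)[C:6]1(F)F`. Its four ring atoms, in order around the ring, are C5, C6, C1 and C4, so a four-membered ring closes that consists of carbon alone, with the oxygen outside it on C5. C6 is now a ring carbon with its two fluorine atoms, and C1 and C4 are the two carbons of the ring double bond. Each group stays on the atom that bore it in the reactants: the trifluoromethyl group on C1 and the hydrogen atom on C4.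

Energies are electronic, at B3LYP-D3(BJ)/def2-SVP in the gas phase, counted from the complex of the two partners; how far a bond has come means the share made of its change in Wiberg bond order between the path's two ends. The barrier comes to 12.4 kcal/mol, the reaction energy to -69.3 kcal/mol. The saddle point in numbers: C6-C1 2.76 Å (bond order 0.11) and C5-C4 1.96 Å (bond order 0.35). On the mean the two forming bonds have come 23% of their way at the saddle point; the 54 steps of its class computed alike show a median of 36%, eight of ten between 22% and 46%: this step lies at the lower edge of that span, within a point of its end. Halved at the median of their reaction energies, -40.7 kcal/mol, these steps show a median of 29% at the saddle points of the more downhill half and of 44% in the other half: in this class the bonds have come less far at the saddle points of the more downhill steps; this step is of the more downhill half. Three classes, computed alike and ordered by their median reaction energies, each with that median and, behind it, the median of how far the bonds have come at its saddle points: this step's own class, 54 steps: -40.7 kcal/mol, 36%; 44 steps of the kind an uncatalysed four-centre hydrosilylation of carbon dioxide: -12.1 kcal/mol, 49%; 51 steps of the kind a ring opening of an aziridine to an azomethine ylide: -1.2 kcal/mol, 58%. Over the steps of this step's class the bond in C6-C1's place is the further along at the saddle point in 0 of every 100, the one in C5-C4's place in 98; in 2 the two are level or no call can be made; in this step C5-C4 is the further along. In this step's class the bonds have come within 14 points of the class's median in eight of ten or more of the steps: so much to allow for on a next step of the class; less far the more downhill that next step is. At the more reliable ωB97M-V/def2-TZVP the median reaction energy for the ring opening of an aziridine to an azomethine ylide would be about +7 kcal/mol in place of -1.2 kcal/mol, so over half of the steps counted for it are uphill, not downhill.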